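On the left of `C1CC([S@:8]([S:6][CH3:5])=[O:9])C1>>[CH2:5]=[S:6].C1CC([S:8][OH:9])C1`, S8 carries a cyclobutyl ring, the oxygen O9 by a double bond, and the sulfur S6, and S6 in turn carries a methyl group, C5, with H5 as one of its hydrogens.

The step drawn here, read from left to right, is a syn elimination of a thiosulfinate over five centres, giving a thiocarbonyl compound and a sulfenic acid.

One product is thioformaldehyde, built from C5 and S6, with two hydrogens on C5. The other is cyclobutanesulfenic acid, in which S8 bears the cyclobutyl ring and O9 bears the former H5. H5 passes from C5 to O9: the H5-C5 bond breaks and the H5-O9 bond forms. The S6-S8 bond breaks as well. C5-S6 rises to a double bond, and S8-O9 drops to a single bond. At the saddle point the reacting atoms form a ring of five atoms. S8 is drawn with a stereo mark in the reactant and with none in the product.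

A solvent model enters by single points alone, on the geometries optimised in the gas phase; every barrier here is an electronic energy at B3LYP-D3(BJ)/def2-SVP; as its zero a barrier has the reactant at its lowest located minimum.

This step's barrier is 18.8 kcal/mol in a conductor-like polarizable continuum model of acetonitrile and 18.3 kcal/mol in the SMD (solvation model based on density) continuum model of acetonitrile: the change of model shifts the barrier by -0.5 kcal/mol.

With 89 steps of this class counted, the median of the shifts is -0.5 kcal/mol, and -0.7 kcal/mol to -0.3 kcal/mol is the span of eight in ten; this step, itself counted, lies within that span.

Turning to a further step of this class, its barrier in the conductor-like model of acetonitrile less 0.5 kcal/mol stands for the one in the SMD model of acetonitrile, in most cases within 0.2 kcal/mol, the span's greatest distance from the median; the margin is as wide as the shift scatters in the class and says nothing of a model's accuracy.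

For the step at hand, 18.8 kcal/mol less 0.5 kcal/mol gives 18.3 kcal/mol, the very value computed in the SMD model of acetonitrile, to the tenth; the barrier in the conductor-like model of acetonitrile, left as it is, lies 0.5 kcal/mol from the value computed in the SMD model of acetonitrile.

How often such an estimate holds was counted on some computed cases of the class; for further cases it may hold less often.

Oxidised sulfur needs a larger basis than def2-SVP. On the same geometries the more reliable ωB97M-V/def2-TZVP puts this step's gas-phase barrier 10.3 kcal/mol higher than B3LYP-D3(BJ)/def2-SVP does.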